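A: The forecaster's first thought went to this drawing: `Cc1onc(-c2ccc(Cl)cc2)c1/[CH:7]=[N:6]/c1ccc(F)cc1.C/[CH:2]=[CH:10]/[N:4]1CCC[C@H]1[C:8](=O)[OH:3]>>Cc1onc(-c2ccc(Cl)cc2)c1[C@H:7]([NH:6]c1ccc(F)cc1)[C@@H:2](C)/[CH:10]=[N+:4]1\CCC[C@H]1[C:8](=O)[O-:3]`. In kind, the step is an addition of a proline enamine to an imine. The forecaster thought that C2 should add to C7 and that the acid on the pyrrolidine ring should deliver H3 to N6. It expected one concerted but asynchronous event through a cyclic arrangement.

B: What did it make of the proton?

A: The forecaster reasoned that N6 should become much more basic once carbon attack begins. It argued that the gas phase offers no stabilisation for separated charges. The forecaster concluded that the forming iminium and carboxylate must stay close, so proton transfer would have to keep pace with carbon-carbon bond formation.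

B: So how far along did it put H3?

A: It expected H3 to stand past the centre of its transfer towards N6 at the saddle, and it expected that transfer to be unfinished.

B: And the new carbon-carbon bond?

A: The forecaster expected C7-C2 to be clearly formed in part. It reasoned that charge separation in the gas phase should push the saddle point later, which would keep that distance fairly short.

B: What went into the barrier?

A: The forecaster judged the acid activation strong, and it thought the electron-poor isoxazole ring on C7 should help. It expected costs from the lost enamine conjugation, from the methyl group on C2 and the aryl groups near C7, and from the ordered ring.

B: What stands behind the numbers?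

A: The source of both energies and geometries is OrbMol v2, a neural network potential. Throughout, the scale is gas-phase free energy (Grimme's treatment of low modes, 1 atm and 298 K), from the two partners' complex.

B: How high is the step?

A: The step has a barrier that comes to 25.6 kcal/mol. The blind guess of 14.0 kcal/mol for the barrier ended up 11.6 kcal/mol too low. The barrier starts from a single arrangement and conformer of the partners, and a lower one is not ruled out.

B: And the product side?

A: The step comes with a reaction energy of 10.6 kcal/mol between the path's two minima.

B: What do the bonds look like at the saddle point?

A: The bond orders are Wiberg values, from GFN2-xTB. The enamine part shows a bond order of 1.43 for C10-C2 in the transition state and a bond order of 1.38 for N4-C10. The imine bond comes with a bond order of 1.35 for C7-N6, the carboxyl group with a bond order of 1.41 for O3-C8.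

B: And the bond that H3 leaves?

A: The acid begins with an H3-O3 distance of 0.98 Å at the path's reactant end. Then comes H3-O3 measuring 1.73 Å at the transition state, beside a bond order of 0.08 for H3-O3.

B: Now C7-C2.

A: The new carbon-carbon contact has a bond order of 0.29 for C7-C2. The optimised structure has C7-C2 at 2.24 Å in the transition structure: the guess of 2.05 Å for C7-C2 lay 0.19 Å too short. Next comes C7-C2 measuring 1.57 Å at the path's end.

B: And N6-H3?

A: The yardstick is N6-H3 measuring 1.01 Å at the end of the path. Next comes a bond order of 0.82 for N6-H3 at the saddle point. Beside it stands N6-H3 measuring 1.04 Å in the transition state, and the forecast of 1.20 Å for N6-H3 ended up 0.16 Å too long. The potential approximates ωB97M-V in def2-TZVPD. To agree with DFT on steps of this kind, the energy of the saddle point was lowered by three tenths of a kcal/mol.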